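The case is best approached through the groups that flank the reacting atoms in `CC[N:4]=[N+:5]=[N-:8].C[C:6](C1CCC1)=[CH2:9]>>CC[N:4]1[N:5]=[N:8][CH2:9][C@@:6]1(C)C1CCC1`. N4, the substituted end of the azide, bears an ethyl group here. C6 of the alkene bears a methyl group and a cyclobutyl ring, and C9 is an unsubstituted methylene end. The alkene `[CH2:9]=[C:6](C)C1CCC1` stays the same in all four members of the series. In each member, N4-C6 and N8-C9 form and close a five-membered ring that runs through N4, N5, N8, C9 and C6. C6-C9 drops to a single bond, and so does N4-N5. In all four members, the reacting atoms form a ring of five atoms at the transition state.

Only the group on N4 differs. In `C=C[N:4]=[N+:5]=[N-:8]`, the vinyl member, N4 sits directly on a carbon of a carbon-carbon double bond. The other three place a methylene carbon on N4. In the ethyl member, that methylene carries a methyl group. In `N#CCN=[N+]=[N-]`, the cyanomethyl member, it carries a cyano group, and in `C=CCN=[N+]=[N-]`, the allyl member, it carries a carbon-carbon double bond.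

The forecaster reasoned that this alkene was electron-rich and that the azide would serve as the accepting partner. Anything that pulled electron density from the azide should ease the barrier, and plain alkyl donation should raise it. The forecaster judged the cyanomethyl group the strongest withdrawer of the four and expected the lowest barrier for it. Vinyl was expected to come second because conjugation with N4 should lower the accepting orbital of the azide. Allyl should sit slightly below ethyl because its double bond should withdraw only weakly. Ethyl was expected to give the highest barrier because a pure donor should leave the azide the poorest acceptor.

Here the level is ωB97M-V/def2-TZVP//B3LYP-D3(BJ)/def2-SVP in the gas phase, energies are told in electronic energy and a barrier is measured from the separated molecules, save where something else is named. As to the four barriers, the blind forecast that the barriers would rise in the order the cyanomethyl member, the vinyl member, the allyl member and the ethyl member holds as far as the calculation tells them apart: in rising order of the barrier in electronic energy above the separated molecules at ωB97M-V/def2-TZVP//B3LYP-D3(BJ)/def2-SVP in the gas phase: the cyanomethyl member, 18.0 kcal/mol; the vinyl member, 19.7 kcal/mol, and the allyl member, 20.5 kcal/mol, and the ethyl member, 20.6 kcal/mol, about the same. Across the series the calculation gives a range of 2.6 kcal/mol between the lowest and the highest value of the barrier in electronic energy above the separated molecules at ωB97M-V/def2-TZVP//B3LYP-D3(BJ)/def2-SVP in the gas phase in the series. The geometry method on its own yields a range of 3.0 kcal/mol between the lowest and the highest value of the barrier in electronic energy above the separated molecules at B3LYP-D3(BJ)/def2-SVP in the gas phase in the series.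

What of the energy of the whole reaction, from the separate molecules to the closed ring? In rising order of the reaction energy in electronic energy between the separate, relaxed molecules of the two sides at ωB97M-V/def2-TZVP//B3LYP-D3(BJ)/def2-SVP in the gas phase: the cyanomethyl member, -33.5 kcal/mol; the vinyl member, -31.9 kcal/mol, and the allyl member, -31.6 kcal/mol, about the same; the ethyl member, -29.9 kcal/mol.

The next question concerns the transition state itself, and how far each new bond has come there. Bond orders are Wiberg bond orders in the IAO basis, at B3LYP-D3(BJ)/def2-SVP. The transition state is early in all four members. The forming bond at the atom that bears the varied group is N4-C6. N4-C6 has made 27% of its change in bond order at the transition state of the cyanomethyl member, N4-C6 has made 28% of its change in bond order at the transition state of the vinyl member, and N4-C6 has made 29% of its change in bond order at the transition state of the ethyl member. For the remaining member, N4-C6 has made 29% of its change in bond order at the transition state of the allyl member. At the terminal nitrogen the forming bond is N8-C9, and two members can stand for it here: N8-C9 has made 38% of its change in bond order at the transition state of the cyanomethyl member, and N8-C9 has made 39% of its change in bond order at the transition state of the allyl member.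

How evenly do the two forming bonds change in each member? The calculation assigns a synchronicity of 0.82 at the transition state of the cyanomethyl member and a synchronicity of 0.85 at the transition state of the vinyl member. The two remaining members come out with a synchronicity of 0.87 at the transition state of the ethyl member and a synchronicity of 0.86 at the transition state of the allyl member.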